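In `C[N+:1]([BH-:4](c1ccco1)c1ccco1)=[CH2:8]>>C[N:1]([B:4](c1ccco1)c1ccco1)[CH3:8]`, N1 carries a methyl group, a double bond to the methylene carbon C8 and a single bond to B4, and it has a formal positive charge. B4 carries the hydrogen H4 and two furyl groups, each a five-membered ring bound through the carbon next to its ring oxygen, and it has a formal negative charge. The step drawn here, read from left to right, is a hydride shift from boron to carbon in the Lewis adduct of a borane and an imine. The step starts from the Lewis adduct of the borane and the imine, and the B-N bond stays; the saddle point and the path are computed here for that adduct alone, in the gas phase. The B4-H4 bond breaks and the new H4-C8 bond forms, as H4 passes from B4 to C8. C8-N1 drops to a single bond. C8 has two hydrogens in the reactant and three in the product, with the former H4 among the three. In the product `C[N:1]([CH3:8])[B:4](c1ccco1)c1ccco1`, N1 bears two methyl groups and B4. B4 there has three substituents, N1 and the two furyl groups. The product as drawn has no formal charge on N1 or B4. All barriers rest on electronic energies from B3LYP-D3(BJ)/def2-SVP; barriers are heights above the reactant at its lowest located minimum; the geometries are those optimised in the gas phase, and a solvent model enters by single-point energies on them. From the gas phase to a conductor-like polarizable continuum model of toluene this step's barrier goes from 33.0 kcal/mol to 34.1 kcal/mol; that makes a shift of +1.1 kcal/mol. Looking at all 108 counted steps of this class, eight of ten shifts lie from +1.0 kcal/mol to +1.8 kcal/mol, around a median of +1.4 kcal/mol; this step belongs to those counted and lies within that span. When a further step of the class is taken up, the barrier in the conductor-like model of toluene is estimated as the one in the gas phase plus 1.4 kcal/mol, the margin being 0.4 kcal/mol, the farthest that the span runs from its median; the margin speaks of the shift alone and leaves open whether the continuum model is right. Carried out on this step, the rule gives 33.0 kcal/mol plus 1.4 kcal/mol, that is 34.4 kcal/mol, while the conductor-like model of toluene gives 34.1 kcal/mol, a distance of 0.3 kcal/mol, inside the margin; with nothing added the gap would be 1.1 kcal/mol.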